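Notes on one step, as drawn: `O=[N+]([O-])c1ccc([C:5]#[N+:8][O-:4])cc1.C[C:3](F)=[CH2:7]>>C[C@:3]1(F)[O:4][N:8]=[C:5](c2ccc([N+](=O)[O-])cc2)[CH2:7]1`.

On seeing these structures the forecaster thought of the para-nitro group at once: it should pull electron density out of the dipole and lower its accepting orbital. As drawn, from left to right, this step is a 1,3-dipolar cycloaddition of a nitrile oxide to an alkene. Partner A is `O=[N+]([O-])c1ccc([C:5]#[N+:8][O-:4])cc1`, which bears O4, C5 and N8, and partner B is `[CH2:7]=[C:3](C)F`, which bears C3 and C7.

Reading the drawing first. In partner A, C5 carries the aryl ring and a triple bond to N8, and N8 carries O4. In partner B, C3 carries the methyl group, the fluorine and a double bond to the methylene carbon C7. Two bonds form, C5-C7 and O4-C3. C7-C3 drops to a single bond, C5-N8 drops to a double bond, and a ring of five atoms closes through C3, O4, N8, C5 and C7, with the nitrophenyl ring left on C5.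

Back to the forecast. The interaction with a mildly electron-rich alkene should be favourable. The forecaster reasoned that the methyl group and the fluorine would make C3 the natural acceptor and the methylene the natural donor end. For the height of the climb, the forecaster reasoned that little charge would have to separate and that the linear dipole would be easy to reach. The electron-poor aryl dipole should keep the barrier down. Counting from the complex of the two partners should add to the figure relative to the separated molecules.

For the forming bonds the forecaster expected a markedly asynchronous saddle point. C5-C7 should be the shorter of the two, at the open methylene end. O4-C3 should stay the longer, since it would form at the substituted carbon. Both forming bonds should remain long and both partners should bend only slightly. The forecaster concluded that the saddle point would sit early on the path.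

Now the calculation. Barriers are counted from the complex of the two partners; unless something else is named they are given in electronic energy, in the gas phase, at B3LYP-D3(BJ)/def2-TZVP//B3LYP-D3(BJ)/def2-SVP. The saddle point carries a single imaginary frequency of 396i cm-1, and the path runs in one stage. For the frontier orbitals, the gap from the HOMO of partner B to the LUMO of partner A at B3LYP-D3(BJ)/def2-SVP, 3.8 eV, is smaller than the gap from the HOMO of partner A to the LUMO of partner B at B3LYP-D3(BJ)/def2-SVP, 7.6 eV.

Energies next, starting with the cost of distorting each partner. Split up over the partners, the 17.7 kcal/mol of electronic energy to distort partner A, the 4.5 kcal/mol of electronic energy to distort partner B and the electronic interaction energy of -13.4 kcal/mol between them add up to the barrier of 8.8 kcal/mol in electronic energy above the separated molecules at B3LYP-D3(BJ)/def2-SVP in the gas phase.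

The climb for the step comes out as a barrier of 16.8 kcal/mol in electronic energy above the complex of the two partners at B3LYP-D3(BJ)/def2-TZVP//B3LYP-D3(BJ)/def2-SVP in the gas phase. The blind forecast of 13.0 kcal/mol for the barrier in electronic energy above the complex of the two partners at B3LYP-D3(BJ)/def2-TZVP//B3LYP-D3(BJ)/def2-SVP in the gas phase came out 3.8 kcal/mol too low. Going on to the closed ring, the calculation has a reaction energy of -41.7 kcal/mol in electronic energy between the minima at the two ends of the path at B3LYP-D3(BJ)/def2-TZVP//B3LYP-D3(BJ)/def2-SVP in the gas phase.

Back to the geometry of the saddle point, one forming bond at a time. The optimised structure has C5-C7 at 2.24 Å at the transition state. The forecast of 2.18 Å for C5-C7 came out 0.06 Å too short, which counts as a hit. On the oxygen side it has O4-C3 at 2.44 Å. The forecast of 2.42 Å for O4-C3 came out 0.02 Å too short, which counts as a hit. For comparison, the closed ring has C5-C7 at 1.51 Å at the product end of the path and O4-C3 at 1.42 Å.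

Electrons now. The bond orders are of Wiberg's kind, in the IAO basis and the charges are IAO charges, at B3LYP-D3(BJ)/def2-SVP. How much charge crosses between the partners? Partner B has given up 0.08 e of charge at the transition state, and partner A has taken up 0.08 e of charge at the transition state. The forming bonds show a C5-C7 bond order of 0.28 at the transition state and an O4-C3 bond order of 0.16. The bonds already present in the partners stand at a C5-N8 bond order of 2.04, a C7-C3 bond order of 1.61 and an N8-O4 bond order of 1.43. C5-C7 has made 28% of its change in bond order, and O4-C3 has made 17% of its change in bond order. On average the two forming bonds stand at 23% of their change in bond order.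

Last item, the place of the saddle point on the path. The blind forecast that the transition state would be early holds: the saddle point is early. This step's reaction energy is better taken from ωB97M-V/def2-TZVP, which on the same geometries gives -53.7 kcal/mol.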